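`CCC[C:9]1=[C:1](C(F)(F)F)[C@H:8]2CC[C@@H:2]1[C:5]2=[O:4]>>CCC[C:9]1=[CH:2]CC[CH:8]=[C:1]1C(F)(F)F.[C-:5]#[O+:4]`

`CC(=O)OC[C:9]1=[C:1](C(F)(F)F)[C@H:8]2CC[C@@H:2]1[C:5]2=[O:4]>>CC(=O)OC[C:9]1=[CH:2]CC[CH:8]=[C:1]1C(F)(F)F.[C-:5]#[O+:4]`

Taken from left to right as drawn, each of the two reactions is a cheletropic loss of carbon monoxide from a cyclic ketone to a diene.

The propyl member has a propyl group on C9 where the acetoxymethyl member has an acetoxymethyl group, and that is the one change between the two drawings. On the left-hand side of each reaction stands a bridged ketone: a six-membered carbon ring spanned by a carbonyl carbon as a one-atom bridge. That bridge carbon is C5, it carries O4, and its two ring neighbours are C8 and C2. The ring has one double bond, C1-C9, and C1 carries a trifluoromethyl group. On the right-hand side stand two molecules: a six-membered carbon ring with two double bonds, and carbon monoxide.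

Both reactions make the same bond changes. C8-C5 and C2-C5 break, which frees C5 and O4 as carbon monoxide, and their bond is drawn double on the left and triple on the right. In the ring, C8-C1 rises to a double bond, C9-C2 rises to a double bond, and C1-C9 drops to a single bond.

The changed group therefore sits directly on an atom whose bonds change. On the left-hand side, C9 is bonded to C2, one of the two atoms that lose their bond to C5. On the right-hand side, the group sits on C9 at one end of the new double bond to C2, and that C9 is next to C1, which carries the trifluoromethyl group.

Only the kind of energy changes; level and medium stay B3LYP-D3(BJ)/def2-SVP and the gas phase; a reaction energy is, for both members, the difference between the separate, relaxed molecules of the two sides, left-hand side subtracted from right-hand side; structures are not part of the comparison: reactants and products are those of B3LYP-D3(BJ)/def2-SVP, and so are the harmonic frequencies; reaction energies are ranked with their signs, the more negative being the lower, and not ranked at 1.0 kcal/mol or less apart; each free energy is that of ideal gases at 1 atm and 298.15 K; both reactions split one molecule into two; the entropy gained with the new free motion enters only the free energy, with a minus sign.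

In electronic energy the reaction energy of the propyl member is 12.3 kcal/mol and that of the acetoxymethyl member 12.3 kcal/mol: to the tenth the two values agree, too close to call.

In free energy the propyl member shows a reaction energy of -1.8 kcal/mol, the acetoxymethyl member one of -3.0 kcal/mol; the difference comes to 1.2 kcal/mol, and the lower value belongs to the acetoxymethyl member.

Subtracting the propyl member's reaction energy from the acetoxymethyl member's gives the energy of a formal exchange: the acetoxymethyl member's reaction forwards, the propyl member's backwards.

From electronic energy to free energy, -14.1 kcal/mol is the shift of the propyl member's reaction energy and -15.3 kcal/mol that of the acetoxymethyl member's; with its sign, the difference is 0.0 kcal/mol before and -1.2 kcal/mol after the change, 1.2 kcal/mol apart.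

For 320 counted pairs from 264 reactions of the class, 0.3 kcal/mol is the median size of a difference's change, 14.8 kcal/mol that of a reaction energy's shift; in eight pairs out of ten the change is 0.7 kcal/mol or less; ranking is possible in electronic energy for 192 pairs: in free energy the ranking comes out the same in 163, opposite in none, too close to call in 29; this pair is one of the pairs counted for the class.

For a pair of the class that was not counted, the difference in electronic energy is kept as the estimate in free energy, with 0.7 kcal/mol either way covering eight cases out of ten; the lower member stays the lower in 163 of 192 pairs that can be ranked; a difference changes by 0.3 kcal/mol in the median, a reaction energy on its own shifts by 14.8 kcal/mol: at least twice as much; agreement between the two settings is counted; the accuracy of the harmonic treatment is a separate matter.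

In this pair the difference changes by 1.2 kcal/mol, outside the rule's 0.7 kcal/mol; the call is too close in electronic energy; in free energy the lower reaction energy belongs to the acetoxymethyl member.

How often such an estimate holds was counted on some computed cases of the class; for further cases it may hold less often.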